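What sits on the reacting atoms? The six-membered ring of the diene `Cl[C:1]1=[CH:8]CC[CH:2]=[CH:7]1` carries a chlorine on C1, an inner carbon of its two double bonds. C8 stands next to C1 and holds one hydrogen and a methylene group, and C2 at the far end holds the same. C7 lies between C1 and C2 and bears only a hydrogen. The alkyne `CN(C)C(=O)[C:3]#[CH:4]` has the dimethylamide group on C3 and a hydrogen on C4.

Which bonds change? The whole step is drawn as `Cl[C:1]1=[CH:8]CC[CH:2]=[CH:7]1.CN(C)C(=O)[C:3]#[CH:4]>>CN(C)C(=O)[C:3]1=[CH:4][C@H:2]2CC[C@@H:8]1[C:1](Cl)=[CH:7]2`. Two bonds form, C8-C3 and C2-C4. C1-C7 rises to a double bond. C8-C1 drops to a single bond, and so does C7-C2. The triple bond C3-C4 drops to a double bond. At the transition state the reacting atoms form a ring of six atoms.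

The step drawn here, read from left to right, is a Diels-Alder reaction with an alkyne as the dienophile.

Turning an acyl group about its bond to the alkyne carbon can give more than one saddle point, and only one of them is given here, so its barrier is not shown to be the lowest; a check of eight reactions of amide, aldehyde, trifluoromethyl ketone and diester alkynes (b3lyp-d3bj with def2-svp, up to five starts each) found two to four, the two lowest about the same in height on six, close on two.

How high should the barrier be? From the structures one would expect no conformational penalty because the ring should hold the diene in its reactive shape. That should lower the barrier relative to an open-chain diene. The forecaster reasoned that the amide carbonyl would make the alkyne an electron-poor dienophile. The forecaster judged amides to be weaker activators than esters or ketones. The forecaster assumed alkynes to be somewhat less reactive than alkenes of the same substitution. The barrier should therefore sit above that of a strongly activated alkene with a cyclic diene.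

How far down should the step lead? The forecaster reasoned that two pi bonds would be traded for two sigma bonds. The new skeleton should be bicyclic with two isolated double bonds. The step should be downhill because of that trade, more so than the corresponding alkene case.

What, then, is the barrier? The level is ωB97M-V/def2-TZVP//B3LYP-D3(BJ)/def2-SVP in the gas phase, the energies are given in electronic energy and a barrier is counted from the separated molecules, unless something else is named. The saddle point stands at a barrier of 17.0 kcal/mol at ωB97M-V/def2-TZVP//B3LYP-D3(BJ)/def2-SVP in the gas phase, in electronic energy, above the separated molecules. The blind forecast of 24.0 kcal/mol for the barrier in electronic energy above the separated molecules at ωB97M-V/def2-TZVP//B3LYP-D3(BJ)/def2-SVP in the gas phase was 7.0 kcal/mol too high.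

What do the other kinds of energy make of the same saddle point? Next comes a barrier of 18.2 kcal/mol at ωB97M-V/def2-TZVP//B3LYP-D3(BJ)/def2-SVP in the gas phase, in electronic energy with zero-point energy, above the separated molecules. Enthalpy brings a barrier of 17.7 kcal/mol at ωB97M-V/def2-TZVP//B3LYP-D3(BJ)/def2-SVP in the gas phase, in enthalpy, above the separated molecules.

The free energy of activation is the difference in free energy between the saddle point and the separated molecules, each taken at the same temperature and standard state. The harmonic treatment yields a barrier of 31.4 kcal/mol at ωB97M-V/def2-TZVP//B3LYP-D3(BJ)/def2-SVP in the gas phase, in free energy (harmonic, 1 atm), above the separated molecules. The low-mode treatment leads to a barrier of 32.2 kcal/mol at ωB97M-V/def2-TZVP//B3LYP-D3(BJ)/def2-SVP in the gas phase, in free energy (low modes after Grimme, 1 atm), above the separated molecules.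

What does the standard state do? The harmonic figure turns into a barrier of 29.5 kcal/mol at ωB97M-V/def2-TZVP//B3LYP-D3(BJ)/def2-SVP in the gas phase, in free energy (harmonic, 1 M), above the separated molecules. The low-mode figure turns into a barrier of 30.3 kcal/mol at ωB97M-V/def2-TZVP//B3LYP-D3(BJ)/def2-SVP in the gas phase, in free energy (low modes after Grimme, 1 M), above the separated molecules.

Where does the step lead? The path ends with a -43.9 kcal/mol reaction energy at B3LYP-D3(BJ)/def2-SVP in the gas phase, in electronic energy, between the minima at the two ends of the path. The same path carries a -46.7 kcal/mol reaction energy at ωB97M-V/def2-TZVP//B3LYP-D3(BJ)/def2-SVP in the gas phase, in electronic energy, between the minima at the two ends of the path. The separated molecules show a -54.2 kcal/mol reaction energy at ωB97M-V/def2-TZVP//B3LYP-D3(BJ)/def2-SVP in the gas phase, in electronic energy, between the separate, relaxed molecules of the two sides. The blind forecast of -45.0 kcal/mol for the reaction energy in electronic energy between the separate, relaxed molecules of the two sides at ωB97M-V/def2-TZVP//B3LYP-D3(BJ)/def2-SVP in the gas phase was 9.2 kcal/mol too high.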